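`C[CH:1]1C[C:3]1(NO)[OH:6].[NH:9]=[CH2:8]`

Bonds to make: C1-C8 and N9-H6. Bonds to break: C1-C3 and O6-H6. All four belong to one step: `C[CH:1]1C[C:3]1(NO)[OH:6].[NH:9]=[CH2:8]>>C[CH:1](C[C:3](NO)=[O:6])[CH2:8][NH2:9]`. By its class are meant the steps of two public data sets, computed anew, that share its pattern of bonds formed, broken and changed in order between the same elements.

The first molecule, `C[CH:1]1C[C:3]1([OH:6])NO`, is a cyclopropane. Its three ring carbons are C1, C3 and an unlabelled methylene carbon. C1 carries a methyl group and one hydrogen. C3 carries two substituents: the hydroxyl group O6-H6 and a hydroxyamino group, whose nitrogen bears one hydrogen and a hydroxyl of its own. That nitrogen and its oxygen have no labels, and none of their bonds changes. The partner, `[CH2:8]=[NH:9]`, is methanimine: C8 is a methylene end with two hydrogens, double-bonded to N9, which bears one hydrogen. Nothing else sits on either atom.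

Now the changes. C1-C3 breaks, so the three-membered ring opens, and the unlabelled methylene carbon remains as the link between C1 and C3. C1-C8 forms, a new carbon-carbon bond between the ring carbon with the methyl group and the methylene end of the imine. H6 passes from O6 to N9: O6-H6 breaks and N9-H6 forms. C3-O6 rises to a double bond, and C8-N9 drops to a single bond. At the saddle point the reacting atoms form a ring of six atoms: C1, C3, O6, H6, N9 and C8.

The product, `C[CH:1]([CH2:8][NH2:9])C[C:3](=[O:6])NO`, is an open chain. New in it are the aminomethyl arm on C1, with two hydrogens on N9, and the carbonyl at C3, which with the hydroxyamino group makes a hydroxamic acid.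

Counted from the separated molecules: electronic energies, gas phase, geometries from B3LYP-D3(BJ)/def2-SVP throughout. +0.3 kcal/mol: by so much this step's barrier moves from M06-2X/def2-TZVP, 25.3 kcal/mol, to ωB97M-V/def2-TZVP, 25.6 kcal/mol. The class's own record, 130 steps computed alike: a median move of +0.6 kcal/mol, eight of ten from -0.6 kcal/mol to +1.4 kcal/mol: this step lies inside that span. A next step of this class computed alike: its barrier at M06-2X/def2-TZVP plus the class's median, give or take 1.2 kcal/mol, is what to expect at ωB97M-V/def2-TZVP: it held in eight of ten or more of these steps. For this step too the sum came within the allowance: 25.9 kcal/mol, 0.3 kcal/mol from its barrier at ωB97M-V/def2-TZVP; taken as it is, the barrier at M06-2X/def2-TZVP misses that at ωB97M-V/def2-TZVP by 0.3 kcal/mol; this step is itself among the 130 steps counted.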